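How far does the barrier of this step depend on the way it is calculated, and what do I allow for on another step of the same kind?

Take the groups on the reacting atoms in `F/[CH:3]=[CH:9]/COC/[CH:6]=[CH:1]/[CH:5]=[CH2:2]>>F[C@@H:3]1[CH2:2][CH:5]=[CH:1][C@H:6]2COC[C@H:9]21`: a fluorine atom sits on C3, a carbon chain with an oxygen in it links C9 to C6, and C2 is a methylene end, while C1 and C5 each carry one hydrogen. The step drawn here, read from left to right, is an intramolecular Diels-Alder reaction.

The reactant is a single open chain, and it carries both reacting parts. At one end stands the diene, made of C6, C1, C5 and C2, with double bonds at C1-C6 and C2-C5 and a single bond at C5-C1. At the other end stands the dienophile, the double bond C3-C9, with fluorine on C3. The tether runs from C9 to C6 through three atoms: a methylene group, the oxygen and a second methylene group. The double bonds C1-C6 and C3-C9 are both drawn trans.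

Two bonds form. C2-C3 joins the methylene end of the diene to the fluorine-bearing carbon, and C6-C9 joins the two carbons that carry the tether. C1-C6, C2-C5 and C3-C9 each drop to a single bond, and C5-C1 rises to a double bond.

The product has two new rings that share the C6-C9 bond: a six-membered carbon ring and a five-membered ring that holds the oxygen. C3 now bears fluorine, one hydrogen, C2 and C9, and C2 is a ring methylene. C6 and C9 are the fusion carbons, and C3, C6 and C9 are drawn as stereocentres.

Gas phase, electronic energies, barriers from the reactant at its lowest located minimum; the geometries come from B3LYP-D3(BJ)/def2-SVP. 24.8 kcal/mol at B3LYP-D3(BJ)/def2-SVP, 29.9 kcal/mol at ωB97M-V/def2-TZVP: this step's barrier moves by +5.1 kcal/mol between the two. The 329 steps of its class computed alike show +5.0 kcal/mol in the median for that change, eight of ten between +4.1 kcal/mol and +6.1 kcal/mol: this step lies inside that span. A next step of this class computed alike: its barrier at B3LYP-D3(BJ)/def2-SVP plus the class's median, give or take 1.1 kcal/mol, is what to expect at ωB97M-V/def2-TZVP: it held in eight of ten or more of these steps. For this step too the sum came within the allowance: 29.8 kcal/mol, 0.1 kcal/mol from its barrier at ωB97M-V/def2-TZVP.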